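The two partners are propene, `C[CH:3]=[CH2:7]`, and a cyclic guanidine, `C1N[C:4](=[NH:9])[NH:2]1`. In propene the internal carbon C3 bears a methyl group and one hydrogen, while C7 is the unsubstituted methylene end. The second molecule is a ring of four atoms as drawn: carbon C4, nitrogen N2, a methylene group and a further nitrogen. Outside the ring, C4 carries the imine nitrogen N9, and N9 carries the hydrogen H9. The product `C[CH:3]([CH3:7])[NH:2]CN[C:4]#[N:9]` is an open chain with an isopropyl group on N2 and a cyano group at the other end. Reading from one side to the other, C7-H9 forms and C3-N2 forms, whereas N9-H9 breaks and N2-C4 breaks. The bond C3-C7 drops to a single bond, and C4-N9 rises to a triple bond. The reacting atoms H9, C7, C3, N2, C4 and N9 make up a ring of six atoms at the transition state.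

From the structures alone, the forecaster reasoned that an alkene lacking any activating group and an imine hydrogen of limited acidity should make the climb costly. It reasoned also that the need to reorganise four bonds at once would add to the cost. The forecaster argued that a product much more stable than the reactants should keep the saddle point from lying late, and that the methyl group on C3 would support positive character there and pull the saddle point to the middle. The forecaster judged the hydrogen shift to be the easiest motion, so H9 was expected to reach C7 before N2 engaged C3. The path was therefore expected to show two stages through a single transition state, with hydrogen delivery in the opening stage and nitrogen capture with ring opening in the closing one.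

Two conventions are needed for what comes next: energies are given in electronic energy at B3LYP-D3(BJ)/def2-SVP in the gas phase, unless something else is named, and a barrier is counted from the complex of the two partners, and bond orders are Wiberg bond orders in the IAO basis. The top of the path is the place to ask how much the exchange costs. The calculation finds a barrier in electronic energy above the complex of the two partners at B3LYP-D3(BJ)/def2-SVP in the gas phase that comes to 53.4 kcal/mol. A single-point energy on the same geometry yields a barrier in electronic energy above the complex of the two partners at ωB97M-V/def2-TZVP//B3LYP-D3(BJ)/def2-SVP in the gas phase that comes to 59.2 kcal/mol. On the height, the blind forecast of 34.0 kcal/mol for the barrier in electronic energy above the complex of the two partners at B3LYP-D3(BJ)/def2-SVP in the gas phase was 19.4 kcal/mol too low. Where does this summit stand among the bond changes? The transition state comes at 35% of the stretch of the path in which the bonds change. As to its character, the blind forecast that the transition state would be central holds: judged by how far the bond changes have come, the transition state is central.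

Beyond the summit, the thing to look at is the hydrogen H9 between its two neighbours, and the ring bond from N2 to C4. 50% into the stretch of the path in which the bonds change, the electronic energy at B3LYP-D3(BJ)/def2-SVP in the gas phase stands at 44.1 kcal/mol above the complex of the two partners; C7-H9 is 1.12 Å long (bond order 0.77), C3-N2 is 1.81 Å long (0.76), N9-H9 is 1.64 Å long (0.14), N2-C4 is 1.69 Å long (0.53). The sequence of the two new bonds is a separate question: the blind forecast that C7-H9 would change before C3-N2 along the path has the numbers leaning in its favour: they put C7-H9 ahead, though not by enough on every measure for a firm call. The forecast that the path would run in two stages does not hold: the path runs in one stage.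

What remains to inspect is the product end, where N2 sits on the isopropyl carbon C3 and the cyano group stands apart from it. 97% into the stretch of the path in which the bonds change, the electronic energy at B3LYP-D3(BJ)/def2-SVP in the gas phase stands at 5.1 kcal/mol above the complex of the two partners; C7-H9 is 1.09 Å long (bond order 0.91), C3-N2 is 1.50 Å long (0.97), N9-H9 is 1.91 Å long (0.05), N2-C4 is 2.14 Å long (0.11).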